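Here is my step: `COC[C:3](=[O:8])[C@H:4](C)[Si:7](C)(C)C>>COC/[C:3]([O:8][Si:7](C)(C)C)=[CH:4]\C`.

The forecaster pictured silicon bridging C4 and O8 on its first look. It pictured a pentacoordinate silicon with three methyl groups around it.

Now I read the drawing myself. Si7 carries three methyl groups and sits on C4. C4 also bears a methyl group and a hydrogen, and it is joined to C3. C3 is the carbonyl carbon. It holds O8 and a methoxymethyl group. On the right, Si7 sits on O8. So Si7-O8 forms and Si7-C4 breaks. C4-C3 rises to a double bond. C3-O8 drops to a single bond. That is my inventory, and I commit to it.

As drawn, from left to right, this step is a 1,3-shift of a silyl group from carbon to oxygen.

How high is the climb? The forecaster reasoned that no anionic or acidic activation was present. It concluded that silicon would have to migrate unaided within one molecule. It argued that passing through a hypervalent arrangement would hold the barrier up. It judged that the barrier would lie in the range of neutral silyl migrations.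

Where does the saddle point sit? The forecaster reasoned that the new silicon-oxygen bond would be stronger than the old silicon-carbon bond. It expected an exothermic step. It concluded that the saddle point would be early.

And the two bonds at the top? The forecaster expected Si7-C4 to be stretched beyond its normal length. It expected Si7-O8 to be still long, beyond a normal single bond.

I turn to the calculation. One question at a time: height, then lengths, then the look of the saddle point.

One convention comes first: barriers are counted from the minimum at the reactant end of the path; unless something else is named they are given in electronic energy, in the gas phase, at ωB97M-V/def2-TZVP//B3LYP-D3(BJ)/def2-SVP. For the height of this step, the calculation finds a barrier in electronic energy above the minimum at the reactant end of the path at ωB97M-V/def2-TZVP//B3LYP-D3(BJ)/def2-SVP in the gas phase that comes to 25.9 kcal/mol. The blind forecast of 31.0 kcal/mol for the barrier in electronic energy above the minimum at the reactant end of the path at ωB97M-V/def2-TZVP//B3LYP-D3(BJ)/def2-SVP in the gas phase lies 5.1 kcal/mol over the calculated value.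

Now the geometry. I begin with the bond that must break. The optimised structures have Si7-C4 measuring 1.93 Å at the reactant end of the path and Si7-C4 measuring 2.29 Å at the transition state. The forecast of 2.25 Å for Si7-C4 is 0.04 Å shorter than the calculated value and counts as a hit.

The bond that must form is my next question. The saddle point has Si7-O8 measuring 1.99 Å. The forecast of 2.05 Å for Si7-O8 is 0.06 Å longer than the calculated value and counts as a hit. The path ends with Si7-O8 measuring 1.70 Å at the product end of the path. For the whole step I note a reaction energy in electronic energy between the minima at the two ends of the path at ωB97M-V/def2-TZVP//B3LYP-D3(BJ)/def2-SVP in the gas phase that comes to -12.4 kcal/mol.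

Charges and bond orders come next. Charges are IAO charges and bond orders are Wiberg bond orders in the IAO basis, at B3LYP-D3(BJ)/def2-SVP. I keep the charges in pairs, one atom at a time. For silicon I find a charge of 1.11 e on Si7 at the reactant end of the path and a charge of 1.20 e on Si7 at the transition state. For oxygen I find a charge of -0.43 e on O8 at the reactant end of the path and a charge of -0.53 e on O8 at the transition state. For the carbon I find a charge of -0.41 e on C4 at the reactant end of the path and a charge of -0.35 e on C4 at the transition state.

I go back to the saddle point and read the bonds there. The two bonds to silicon show a bond order of 0.39 for Si7-O8 and a bond order of 0.35 for Si7-C4. The two bonds around C3 show a bond order of 1.38 for C4-C3 and a bond order of 1.35 for C3-O8.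

Now I place the saddle point on the path. Si7-O8 has made 50% of its change in bond order, and Si7-C4 has made 55% of its change in bond order. On average the two forming and breaking bonds stand at 53% of their change in bond order. The blind forecast that the transition state would be early does not hold: the saddle point is central.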